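What exactly is meant by the barrier of this step, and how high is it?

Start with the drawing: `CC(C)(C)[CH:9]=[N+:4]=[N-:2].c1coc([C:1]#[CH:3])n1>>CC(C)(C)[C@@H:9]1[N:4]=[N:2][C:1](c2ncco2)=[CH:3]1`. A tert-butyl group sits on C9, the diazo carbon, which also carries one hydrogen. N4 stands next to C9, and N2 is the terminal nitrogen. On the other partner, C1 carries the oxazole ring, joined through the ring carbon between its oxygen and nitrogen. C3, the terminal alkyne carbon, carries a hydrogen. Two new bonds are drawn, C9-C3 and N2-C1, while C9-N4 drops to a single bond and C1-C3 drops from a triple to a double bond. The ring of the product holds five atoms: C9, N4, N2, C1 and C3.

As drawn, from left to right, this step is a 1,3-dipolar cycloaddition of a diazo compound to an alkyne.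

Before any number, think about what the structures suggest. The forecaster reasoned that the tert-butyl group would raise the highest occupied orbital of the dipole. It reasoned that the oxazole ring would draw electron density from C1 and leave C3 as the electrophilic end. A good orbital match should keep the barrier down, and the two linear partners would still have to bend. The forecaster argued that two pi bonds would be traded for two new sigma bonds. That exchange should make the reaction strongly downhill.

Now to your question. The saddle point stays one and the same, yet each barrier quoted for it names its own level and medium. The convention comes first: the level is ωB97M-V/def2-TZVP//B3LYP-D3(BJ)/def2-SVP in the gas phase, the energies are given in electronic energy and a barrier is counted from the separated molecules, unless something else is named. The calculation gives an 11.0 kcal/mol barrier at ωB97M-V/def2-TZVP//B3LYP-D3(BJ)/def2-SVP in the gas phase, in electronic energy, above the separated molecules. The blind forecast of 14.0 kcal/mol for the barrier in electronic energy above the separated molecules at ωB97M-V/def2-TZVP//B3LYP-D3(BJ)/def2-SVP in the gas phase proved 3.0 kcal/mol too high.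

Now take the other levels side by side. Keeping the structures of the saddle point and of the minima on both sides as B3LYP-D3(BJ)/def2-SVP gave them, the barrier in electronic energy above the separated molecules in the gas phase is 7.4 kcal/mol at B3LYP-D3(BJ)/def2-SVP, 12.7 kcal/mol at B3LYP/6-31G(d), 9.5 kcal/mol at B3LYP-D3(BJ)/def2-TZVP, 6.6 kcal/mol at PBE0-D3(BJ)/def2-SVP and 11.0 kcal/mol at ωB97M-V/def2-TZVP. The yardstick from here on is the level that produced the structures. Start with the change of basis set: set against B3LYP-D3(BJ)/def2-SVP, B3LYP-D3(BJ)/def2-TZVP//B3LYP-D3(BJ)/def2-SVP raises the barrier, counted from the separated molecules, by 2.1 kcal/mol; both barriers are in electronic energy in the gas phase. Next comes the second change of method: set against B3LYP-D3(BJ)/def2-SVP, B3LYP/6-31G(d)//B3LYP-D3(BJ)/def2-SVP raises the barrier, counted from the separated molecules, by 5.3 kcal/mol; both barriers are in electronic energy in the gas phase. Then comes a change of functional: set against B3LYP-D3(BJ)/def2-SVP, PBE0-D3(BJ)/def2-SVP//B3LYP-D3(BJ)/def2-SVP moves the barrier, counted from the separated molecules, by 0.8 kcal/mol: the two values count as about the same; both barriers are in electronic energy in the gas phase.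

Last comes the medium, with two continuum models for each of two solvents. Take the first solvent: the barrier, counted from the separated molecules, moves by 0.5 kcal/mol on the way from the gas phase into a conductor-like polarizable continuum model of acetonitrile, at B3LYP-D3(BJ)/def2-SVP, in electronic energy: the two values count as about the same. Under the other model of that solvent, the barrier, counted from the separated molecules, falls by 1.2 kcal/mol on the way from the gas phase into the SMD (solvation model based on density) continuum model of acetonitrile, at B3LYP-D3(BJ)/def2-SVP, in electronic energy. The remaining solvent comes next: the barrier, counted from the separated molecules, moves by 0.1 kcal/mol on the way from the gas phase into a conductor-like polarizable continuum model of toluene, at B3LYP-D3(BJ)/def2-SVP, in electronic energy: the two values count as about the same. Its second model completes the set: the barrier, counted from the separated molecules, moves by 0.3 kcal/mol on the way from the gas phase into the SMD (solvation model based on density) continuum model of toluene, at B3LYP-D3(BJ)/def2-SVP, in electronic energy: the two values count as about the same.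

And where does the step lead? The step shows a reaction energy of -52.4 kcal/mol at B3LYP-D3(BJ)/def2-SVP in the gas phase, in electronic energy, between the minima at the two ends of the path. It shows a reaction energy of -57.0 kcal/mol at ωB97M-V/def2-TZVP//B3LYP-D3(BJ)/def2-SVP in the gas phase, in electronic energy, between the minima at the two ends of the path. It also shows a reaction energy of -62.5 kcal/mol at ωB97M-V/def2-TZVP//B3LYP-D3(BJ)/def2-SVP in the gas phase, in electronic energy, between the separate, relaxed molecules of the two sides. The blind forecast of -48.0 kcal/mol for the reaction energy in electronic energy between the separate, relaxed molecules of the two sides at ωB97M-V/def2-TZVP//B3LYP-D3(BJ)/def2-SVP in the gas phase proved 14.5 kcal/mol too high.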